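Question: for the cycloaddition `COC(=O)[CH:1]=[N+:6]=[N-:7].N#C[C:8]#[C:4]C#N>>COC(=O)[C@@H:1]1[N:6]=[N:7][C:4](C#N)=[C:8]1C#N`, how high is the barrier, how long are the two forming bonds at the saddle point, and where along the path does that saddle point lie?

The forecaster thought at once of a dipole adding across a triple bond in one event that closes a ring of five atoms. As drawn, C1 bears the ester group and is joined to N6, which is joined to the terminal N7. The other molecule is a triple bond C8-C4 with a cyano group on each carbon. The new bonds are C1-C8 and N7-C4. To give the two molecules their names, partner A is `COC(=O)[CH:1]=[N+:6]=[N-:7]`, which bears C1, N6 and N7, and partner B is `N#C[C:8]#[C:4]C#N`, which bears C4 and C8.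

The forecaster reasoned that the ester group on the carbon end would pull down the occupied frontier orbital of the diazo compound. It reasoned that the two cyano groups would pull the empty frontier orbital of the alkyne down as well. The leading interaction was expected to run from the filled orbital of the diazo compound into the empty orbital of the alkyne. The forecaster judged that the diazo compound would be somewhat held back by its own ester, so the barrier should fall in the middle of the range for cycloadditions of this kind. The forecaster argued that the carbon end would carry the larger orbital coefficient, so the carbon-carbon contact should be the tighter of the two at the saddle point and the nitrogen-carbon contact the looser. The alkyne has the same group at both ends, and the forecaster thought that any unevenness would come from the dipole alone. Both forming bonds were expected to be long still, and the forecaster concluded that the saddle point would come early.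

Now the computed geometry. The reacting atoms make a ring of five atoms, with the ester carbonyl group s-cis to the reacting C1-N6 double bond, and the optimised saddle point has a single imaginary frequency of 409i cm-1. In that structure the carbon-carbon contact appears as C1-C8 at 2.15 Å at the transition state. The forecast of 2.20 Å for C1-C8 is 0.05 Å longer than the calculated value and counts as a hit. The second contact is found as N7-C4 at 2.33 Å. On this distance, the forecast of 2.50 Å for N7-C4 is 0.17 Å longer than the calculated value. For scale, the finished ring has C1-C8 at 1.50 Å at the product end of the path and N7-C4 at 1.44 Å.

The orbital energies come next: the gap from the HOMO of partner B to the LUMO of partner A at B3LYP-D3(BJ)/def2-SVP, 7.1 eV, is larger than the gap from the HOMO of partner A to the LUMO of partner B at B3LYP-D3(BJ)/def2-SVP, 3.5 eV. A word on definitions is needed here: the bond orders are of Wiberg's kind, in the IAO basis and the charges are IAO charges, at B3LYP-D3(BJ)/def2-SVP. In terms of charge, partner A has given up 0.24 e of charge at the transition state.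

How far have the bonds come? By the count of bond orders C1-C8 stands at 35% of its change in bond order at the transition state, and N7-C4 stands at 23% of its change in bond order. The bonds inside the two partners show a bond order of 2.22 for C8-C4, a bond order of 1.25 for C1-N6 and a bond order of 2.37 for N6-N7. In the calculation the two forming bonds have made 29% of their change in bond order on average, and the path has a single stage. As to the place of the saddle point on the path, the blind forecast that the transition state would be early holds: the saddle point is early.

That leaves the energies, and their convention is stated once: energies are given in free energy (harmonic, 1 atm) at ωB97M-V/def2-TZVP//B3LYP-D3(BJ)/def2-SVP in the gas phase, unless something else is named, and a barrier is counted from the complex of the two partners. The ring closure comes with a -35.8 kcal/mol reaction energy in free energy (harmonic, 1 atm) between the minima at the two ends of the path at ωB97M-V/def2-TZVP//B3LYP-D3(BJ)/def2-SVP in the gas phase. A continuum was also tried: going from the gas phase to the SMD (solvation model based on density) continuum model of acetonitrile at B3LYP-D3(BJ)/def2-SVP, in electronic energy, lowers the barrier, counted from the separated molecules, by 2.6 kcal/mol. The climb itself comes out as a barrier in free energy (harmonic, 1 atm) above the complex of the two partners at ωB97M-V/def2-TZVP//B3LYP-D3(BJ)/def2-SVP in the gas phase that comes to 21.1 kcal/mol. The blind forecast of 18.0 kcal/mol for the barrier in free energy (harmonic, 1 atm) above the complex of the two partners at ωB97M-V/def2-TZVP//B3LYP-D3(BJ)/def2-SVP in the gas phase lies 3.1 kcal/mol under the calculated value.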